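The forecaster in this case had the drawn structures, the bonds marked as changing, the level and the medium. It had no number of the calculation: no energy, no length, no bond order.

The reaction as drawn is `C=C/[CH:9]=[C:5](C(=O)N(C)C)\[CH:8]=[CH:7]/[CH3:6]>>C=C[CH2:9]/[C:5](C(=O)N(C)C)=[CH:8]\[CH:7]=[CH2:6]`.

As drawn, from left to right, this step is a [1,5]-sigmatropic hydrogen shift.

Reading the drawing atom by atom, H6 sits on the methyl carbon C6, at one end of a chain that runs through C7, C8 and C5 to C9. In the reactant, C7-C8 and C5-C9 are drawn as double bonds, and C6-C7 and C8-C5 are drawn as single bonds. C5 bears the dimethylamide group, and C9 bears a vinyl group. H6-C6 breaks and H6-C9 forms. In the same step C6-C7 rises to a double bond and C8-C5 rises to a double bond, while C7-C8 drops to a single bond and C5-C9 drops to a single bond. C6 thereby becomes a terminal methylene, and C9 becomes a saturated carbon that joins the vinyl group to C5.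

From these structures the forecaster reasoned toward a barrier. The forecaster reasoned that the product would lack one unit of the conjugation present in the reactant. The forecaster judged that this loss would make the step somewhat uphill. It reasoned that this mild cost would nudge the barrier slightly upward. The forecaster expected the dimethylamide group on C5 to have a small effect on the barrier, since C5 would not bind the migrating hydrogen. The forecaster concluded with a single estimate of the barrier. For the geometry, the forecaster pictured a nearly symmetric arrangement of the breaking and forming bonds. It reasoned that the hydrogen would stand roughly midway between C6 and C9. The forecaster expected the bond to C6 to be a little shorter than the bond to C9, since the step should be somewhat uphill, but that reason is mistaken: by the Hammond postulate, being uphill favours a later transition state, with a longer breaking bond to C6. The forecaster concluded that the transition state would be central.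

What follows comes from the calculation. The level is ωB97M-V/def2-TZVP//B3LYP-D3(BJ)/def2-SVP in the gas phase, the energies are given in enthalpy and a barrier is counted from the reactant at its lowest located minimum, unless something else is named. The saddle point carries a single imaginary frequency of 1532i cm-1. The path runs in one stage. The step as drawn comes with a reaction energy that comes to 3.1 kcal/mol between the reactant and the product, each at its lowest located minimum, in enthalpy at ωB97M-V/def2-TZVP//B3LYP-D3(BJ)/def2-SVP in the gas phase.

The medium is a separate question, and two continuum treatments address it. Going from the gas phase to the SMD (solvation model based on density) continuum model of acetonitrile at B3LYP-D3(BJ)/def2-SVP, in electronic energy, moves the barrier, counted from the reactant at its lowest located minimum, by 0.8 kcal/mol: the two values count as about the same. Going from the gas phase to the SMD (solvation model based on density) continuum model of toluene at B3LYP-D3(BJ)/def2-SVP, in electronic energy, moves the barrier, counted from the reactant at its lowest located minimum, by 0.4 kcal/mol: the two values count as about the same.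

Now the height of the barrier itself. Level after level on the same structures (the saddle point and the minima on both sides, from B3LYP-D3(BJ)/def2-SVP), the barrier in enthalpy above the reactant at its lowest located minimum in the gas phase reads 34.3 kcal/mol at B3LYP-D3(BJ)/def2-SVP, 35.4 kcal/mol at B3LYP-D3(BJ)/6-31G(d), 32.1 kcal/mol at PBE0-D3(BJ)/def2-SVP, 35.4 kcal/mol at ωB97X-D/def2-SVP and 36.8 kcal/mol at ωB97M-V/def2-TZVP. The blind forecast of 34.5 kcal/mol for the barrier in enthalpy above the reactant at its lowest located minimum at ωB97M-V/def2-TZVP//B3LYP-D3(BJ)/def2-SVP in the gas phase lies 2.3 kcal/mol under the calculated value.

The geometry of the shift can be followed from the side that gives the hydrogen up. Here the calculation runs from H6-C6 measuring 1.10 Å at the reactant end of the path to H6-C6 measuring 1.42 Å at the transition state. The forecast of 1.40 Å for H6-C6 is 0.02 Å shorter than the calculated value and counts as a hit. On the receiving side the optimised structure has H6-C9 measuring 1.45 Å. The forecast of 1.47 Å for H6-C9 is 0.02 Å longer than the calculated value and counts as a hit. The same bond closes the path with H6-C9 measuring 1.10 Å at the product end of the path.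

Next comes the distribution of charge and bond order along the path. By bond order is meant the Wiberg bond order in the IAO basis, by charge the IAO charge, at B3LYP-D3(BJ)/def2-SVP. The charge on the migrating atom runs from 0.15 e on H6 at the reactant end of the path to 0.14 e on H6 at the transition state. The carbon that gives it up runs from -0.39 e on C6 at the reactant end of the path to -0.33 e on C6 at the transition state. The carbon that receives it runs from -0.14 e on C9 at the reactant end of the path to -0.20 e on C9 at the transition state.

The two bonds to the hydrogen stand as H6-C6 with a bond order of 0.47 and H6-C9 with a bond order of 0.43. The carbon chain has C6-C7 with a bond order of 1.42 and C8-C5 with a bond order of 1.47. It also has C7-C8 with a bond order of 1.40 and C5-C9 with a bond order of 1.26.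

Progress along the path can be put in percentages. H6-C6 has made 51% of its change in bond order, and H6-C9 has made 47% of its change in bond order. On average the two forming and breaking bonds stand at 49% of their change in bond order. Along the path H6-C6 and H6-C9 change together. The optimised structure has a synchronicity of 0.95 at the transition state. H6-C6 and H6-C9 are about equally far along at the transition state. Of the stretching of the two forming and breaking bonds in the imaginary mode, H6-C9 makes up 51%.

That leaves the look of the transition state as a whole. The blind forecast that the transition state would be central holds: the transition state is central.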